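How close does a forecast made from the structures alone come on this step?

Let us begin with what the forecaster could see, and what not. It could see the drawn structures and which bonds change, along with the level and the medium; it could see no number from the calculation, neither an energy nor a length. Here is the step that it had in front of it, with labels on the reacting atoms: `CC(C)[C@]1(C)C[C@H:9]2[CH:6]=[CH:4][C@@H:5]1[C:1](=O)[O:8]2>>O=[C:1]=[O:8].CC(C)[C@]1(C)C[CH:9]=[CH:6][CH:4]=[CH:5]1`. As drawn, from left to right, this step is a retro-Diels-Alder loss of carbon dioxide from the bicyclic adduct of a 2-pyrone and an alkene.

Take the left side slowly. C1 carries the carbonyl oxygen and is joined to O8 and to C5, and O8 is also joined to C9. C5 and C9 belong to a six-membered ring, which also holds C4, C6, a methylene carbon and a quaternary carbon with a methyl and an isopropyl group. Between C4 and C6 the drawing has a double bond. Now read across the arrow. C5-C1 and C9-O8 break, and C1 leaves with both its oxygens as carbon dioxide. O8-C1 rises to a double bond. In the ring, C5-C4 and C6-C9 rise to double bonds and C4-C6 drops to a single bond, which leaves a conjugated pair of double bonds.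

From here on, follow the forecaster's thinking. The forecaster reasoned that both fragments should be very stable, so that the product side should lie well below the reactant. The forecaster concluded that the transition state should be early. The forecaster expected the two breaking bonds to stretch out of step. The forecaster thought the carbon-oxygen bond was the weaker of the two. It reasoned that the carbon-carbon bond should still be stretched further in absolute distance. The forecaster thought that opening the bridge beside the quaternary carbon should bring the barrier down somewhat. The forecaster guessed a figure for the barrier and a length at the transition state for each breaking bond.

Now let us turn to the calculation. For what comes next, the level is ωB97M-V/def2-TZVP//B3LYP-D3(BJ)/def2-SVP in the gas phase and the energies are given in free energy (harmonic, 1 M), unless something else is named; a barrier is counted from the reactant at its lowest located minimum. Across the arrow, the calculation gives a reaction energy in free energy (harmonic, 1 M) between the separate, relaxed molecules of the two sides at ωB97M-V/def2-TZVP//B3LYP-D3(BJ)/def2-SVP in the gas phase that comes to -15.1 kcal/mol. The saddle point on this path has a single imaginary frequency of 478i cm-1. The climb to it comes out as a barrier of 34.8 kcal/mol in free energy (harmonic, 1 M) above the reactant at its lowest located minimum at ωB97M-V/def2-TZVP//B3LYP-D3(BJ)/def2-SVP in the gas phase. The blind forecast of 29.0 kcal/mol for the barrier in free energy (harmonic, 1 M) above the reactant at its lowest located minimum at ωB97M-V/def2-TZVP//B3LYP-D3(BJ)/def2-SVP in the gas phase was 5.8 kcal/mol too low.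

Next come the two breaking bonds, one at a time. The optimised structures show C5-C1 measuring 1.53 Å at the reactant end of the path, then C5-C1 measuring 1.76 Å at the transition state. The forecast of 2.25 Å for C5-C1 was 0.49 Å too long. The other breaking bond appears with C9-O8 measuring 1.45 Å at the reactant end of the path, then C9-O8 measuring 2.23 Å at the transition state. The forecast of 2.08 Å for C9-O8 was 0.15 Å too short, which counts as a hit.

Lengths can be joined by a second measure, and by bond order is meant the Wiberg bond order in the IAO basis, by charge the IAO charge, at B3LYP-D3(BJ)/def2-SVP. The two breaking bonds stand at a bond order of 0.61 for C5-C1 at the transition state and a bond order of 0.25 for C9-O8. Around the ring there are a bond order of 1.26 for C5-C4, a bond order of 1.44 for C6-C9 and a bond order of 1.45 for C4-C6. The departing carbon dioxide unit has a bond order of 1.51 for O8-C1. Counted along the way from reactant to product, C5-C1 has covered 35% of the way to its product bond order, and C9-O8 has covered 72% of the way to its product bond order. The two breaking bonds have made 54% of their change in bond order on average. The blind forecast that the transition state would be early does not hold: the transition state is central.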